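`C[C:1]#[N+:8][O-:7].CN=[C:9]=[O:4]`

Two bonds have to be made, C1-O4 and O7-C9, in `C[C:1]#[N+:8][O-:7].CN=[C:9]=[O:4]>>C/N=[c:9]1/[o:7][n:8][c:1](C)[o:4]1`. What do the structures say about them? C1 carries a methyl group and is joined to N8, and N8 is joined to O7. C9 of the isocyanate is doubly bonded to O4 and to the nitrogen that bears the other methyl group. O4-C9 drops to a single bond, and C1-N8 drops from a triple to a double bond. The drawing marks no bond as breaking outright. The product holds a ring of five atoms, C1, O4, C9, O7 and N8, and the outer nitrogen stays doubly bonded to C9.

As drawn, from left to right, this step is a 1,3-dipolar cycloaddition of a nitrile oxide to an isocyanate. This way round at the carbon-oxygen double bond is computed here as a rival to the others; whether partners of these two kinds take it in an experiment is not said here.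

What has to be known before a height means anything? Which energy is quoted, and from which zero? How far does the number move when the starting point moves, and how far when the method moves? Where does the path end?

The convention comes ahead of any number: energies are given in electronic energy at ωB97M-V/def2-TZVP//B3LYP-D3(BJ)/def2-SVP in the gas phase, unless something else is named, and a barrier is counted from the separated molecules. For this saddle point the calculation gives a 25.3 kcal/mol barrier in electronic energy above the separated molecules at ωB97M-V/def2-TZVP//B3LYP-D3(BJ)/def2-SVP in the gas phase.

Is that one number the whole answer? The two partners also form a complex, and the minimum at the reactant end of the path is a starting point of its own. From there the same saddle point stands at a 31.3 kcal/mol barrier in electronic energy above the complex of the two partners at ωB97M-V/def2-TZVP//B3LYP-D3(BJ)/def2-SVP in the gas phase.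

How far apart do the two zeros lie? To answer that, go to the level on which the geometries were optimised. There the saddle point has a 28.0 kcal/mol barrier in electronic energy above the separated molecules at B3LYP-D3(BJ)/def2-SVP in the gas phase. Counted from the complex of the two partners the barrier in electronic energy at B3LYP-D3(BJ)/def2-SVP in the gas phase is 8.1 kcal/mol higher than counted from the separated molecules. Keep basis-set superposition in mind: with a double-zeta basis, partners that sit close use each other's basis functions, so the complex and the saddle point both come out a few kcal/mol too low relative to the separated molecules.

Now keep the geometries and ask what a change of method does to the height of the saddle point over the separated molecules. Side by side, the barrier in electronic energy above the separated molecules in the gas phase, always with the saddle point and the minima on both sides as optimised at B3LYP-D3(BJ)/def2-SVP, comes to 28.0 kcal/mol at B3LYP-D3(BJ)/def2-SVP, 24.6 kcal/mol at B3LYP-D3(BJ)/6-31G(d), 28.7 kcal/mol at B3LYP-D3(BJ)/def2-TZVP, 30.9 kcal/mol at ωB97X-D/def2-TZVP and 25.3 kcal/mol at ωB97M-V/def2-TZVP.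

What does each change amount to, measured from the level of the geometries? For the smallest basis on the list the answer runs: set against B3LYP-D3(BJ)/def2-SVP, B3LYP-D3(BJ)/6-31G(d)//B3LYP-D3(BJ)/def2-SVP lowers the barrier, counted from the separated molecules, by 3.4 kcal/mol, both in electronic energy in the gas phase. With the functional kept and the basis changed, the answer runs: set against B3LYP-D3(BJ)/def2-SVP, B3LYP-D3(BJ)/def2-TZVP//B3LYP-D3(BJ)/def2-SVP moves the barrier, counted from the separated molecules, by 0.7 kcal/mol, which counts as about the same, both in electronic energy in the gas phase. With the functional changed as well, the calculation has this: set against B3LYP-D3(BJ)/def2-SVP, ωB97X-D/def2-TZVP//B3LYP-D3(BJ)/def2-SVP raises the barrier, counted from the separated molecules, by 2.9 kcal/mol, both in electronic energy in the gas phase.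

That leaves the last question, where the step leads. The step has a -13.9 kcal/mol reaction energy in electronic energy between the minima at the two ends of the path at B3LYP-D3(BJ)/def2-SVP in the gas phase. The path shows a -25.2 kcal/mol reaction energy in electronic energy between the minima at the two ends of the path at ωB97M-V/def2-TZVP//B3LYP-D3(BJ)/def2-SVP in the gas phase.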